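`C[C:4](C)=[CH2:1].[H]/N=[CH:5]\[C:9](C)(O)[OH:7]`

C1-H7 and C4-C5 are to be made, H7-O7 and C5-C9 are to be broken, in the step `C[C:4](C)=[CH2:1].[H]/N=[CH:5]\[C:9](C)(O)[OH:7]>>C[C:9](O)=[O:7].[H]/N=[CH:5]\[C:4](C)(C)[CH3:1]`. Steps of two public data sets, computed anew, with the same pattern of forming, breaking and order-changing bonds between the same elements make up its class.

What are the two reactants? `[CH2:1]=[C:4](C)C` is isobutene: C1 is a methylene end, joined by a double bond to C4, and C4 bears two methyl groups. `[H]/N=[CH:5]\[C:9](C)(O)[OH:7]` is a geminal diol that carries an imine. Its C9 bears a methyl group, two hydroxyl groups and C5; one of those hydroxyl groups is O7 with its hydrogen H7. C5 bears one hydrogen and a double bond to a nitrogen, and that nitrogen carries a hydrogen of its own.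

Where does H7 go? It sits on O7 in the diol and ends on C1 of the alkene: H7-O7 breaks and C1-H7 forms.

What becomes of C5? Its bond to C9 is lost and it takes up C4 as a new neighbour: C5-C9 breaks and C4-C5 forms. The imine unit itself, the carbon-nitrogen double bond with its two hydrogens, stands on both sides as drawn.

What is left for the atoms that lose these partners? C9-O7 rises to a double bond, and C4-C1 drops to a single bond. The methyl groups on C4 and C9 and the second hydroxyl group on C9 stay where they are drawn.

How are the reacting atoms arranged at the saddle point? C1, H7, O7, C9, C5 and C4 form a ring of six atoms there.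

What is new in the products? `C[C:9](=[O:7])O` is acetic acid, with C9 now a carboxylic acid carbon. `[H]/N=[CH:5]\[C:4](C)(C)[CH3:1]` is an imine in which C5 bears a tert-butyl group: C4 is its quaternary carbon, and C1 is now a methyl group that holds the former H7.

Barriers from the separated molecules, in electronic energy, in the gas phase, on geometries optimised at B3LYP-D3(BJ)/def2-SVP. -0.3 kcal/mol: by so much this step's barrier moves from M06-2X/def2-TZVP, 64.2 kcal/mol, to ωB97M-V/def2-TZVP, 63.9 kcal/mol. The 68 steps of its class computed alike show -0.3 kcal/mol in the median for that change, eight of ten between -1.1 kcal/mol and +1.4 kcal/mol: this step lies inside that span. A small median move, -0.3 kcal/mol: what counts on a next step of this class computed alike is the allowance, 1.7 kcal/mol around the barrier at M06-2X/def2-TZVP with the median added: it held in eight of ten or more of these steps. On this step itself 64.2 kcal/mol with the median added gives 63.9 kcal/mol, 0.0 kcal/mol from the 63.9 kcal/mol at ωB97M-V/def2-TZVP: within that allowance; with nothing added the two barriers lie 0.3 kcal/mol apart; this step is itself among the 68 steps counted.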